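Two drawn bonds define the step `C[B@@H-:5](C1OCCO1)[N+:8](C)=[CH2:3]>>C[B:5](C1OCCO1)[N:8](C)[CH3:3]`: H5-C3 forms and B5-H5 breaks. On the left, H5 stands on B5, which also carries a methyl group, a ring carbon and N8. That ring has five members, two of them oxygen atoms, and it is drawn alike on both sides. C3 is a methylene end joined to N8 by a double bond, and N8 bears a methyl group as well. The formal charges are positive on N8 and negative on B5. On the right, C3 has become a second methyl group on N8, C3-N8 drops to a single bond, and B5 is left with three substituents: the methyl group, the ring and N8. Neither B5 nor N8 bears a formal charge there. H5 therefore moves between two atoms, B5 and C3, that are both bound to N8. Three questions are open. How high is the saddle point between these two ends? From which point is that height counted? How far does the number depend on the level of theory when the structures stay the same? The step drawn here, read from left to right, is a hydride shift from boron to carbon in the Lewis adduct of a borane and an imine. The step starts from the Lewis adduct of the borane and the imine, and the B-N bond stays; the saddle point and the path are computed here for that adduct alone, in the gas phase. To put the height into numbers: what follows is electronic energy at ωB97M-V/def2-TZVP on geometries from B3LYP-D3(BJ)/def2-SVP in the gas phase, with each barrier counted from the reactant at its lowest located minimum, wherever nothing else is named. The saddle point between the two ends stands at a barrier of 31.9 kcal/mol in electronic energy above the reactant at its lowest located minimum at ωB97M-V/def2-TZVP//B3LYP-D3(BJ)/def2-SVP in the gas phase. A second starting point is the minimum reached at the reactant end of the path. Counted from there, the same saddle point carries a barrier of 31.8 kcal/mol in electronic energy above the minimum at the reactant end of the path at ωB97M-V/def2-TZVP//B3LYP-D3(BJ)/def2-SVP in the gas phase. The level of theory is the next thing to vary, with method and basis set changing while the geometries stay fixed. Level after level on the same structures (the saddle point and the minima on both sides, from B3LYP-D3(BJ)/def2-SVP), the barrier in electronic energy above the reactant at its lowest located minimum in the gas phase reads 32.2 kcal/mol at B3LYP-D3(BJ)/def2-SVP, 32.6 kcal/mol at B3LYP/6-31G(d), 32.7 kcal/mol at M06-2X/6-311+G(d,p), 32.2 kcal/mol at M06-2X/6-31G(d) and 31.9 kcal/mol at ωB97M-V/def2-TZVP. Taken singly, with B3LYP-D3(BJ)/def2-SVP as the reference, B3LYP/6-31G(d)//B3LYP-D3(BJ)/def2-SVP moves the barrier, counted from the reactant at its lowest located minimum, by no more than 0.4 kcal/mol, in electronic energy in the gas phase: the two values count as about the same. A second comparison uses the same reference: with B3LYP-D3(BJ)/def2-SVP as the reference, M06-2X/6-311+G(d,p)//B3LYP-D3(BJ)/def2-SVP moves the barrier, counted from the reactant at its lowest located minimum, by no more than 0.5 kcal/mol, in electronic energy in the gas phase: the two values count as about the same. A third comparison uses it again: from B3LYP-D3(BJ)/def2-SVP to M06-2X/6-31G(d)//B3LYP-D3(BJ)/def2-SVP the barrier, counted from the reactant at its lowest located minimum, moves by 0.0 kcal/mol: the two values count as about the same; both barriers are in electronic energy in the gas phase. What remains is where the step leads. The step closes with a reaction energy that comes to -26.1 kcal/mol in electronic energy between the minima at the two ends of the path at ωB97M-V/def2-TZVP//B3LYP-D3(BJ)/def2-SVP in the gas phase. The path also shows a reaction energy that comes to -26.6 kcal/mol in electronic energy between the minima at the two ends of the path at B3LYP-D3(BJ)/def2-SVP in the gas phase.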